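`CO/[CH:2]=[CH:8]/[CH:6]=[CH2:7].CC(=O)OC[CH:3]=[O:1]`

Both reactions start from the same diene, `[CH2:7]=[CH:6]/[CH:8]=[CH:2]/OC`, with a methoxy group on C2 and an open methylene end at C7. Its partner in both is an aldehyde, whose carbonyl carbon is C3 and whose oxygen is O1. The acetoxymethyl member is drawn as `CO/[CH:2]=[CH:8]/[CH:6]=[CH2:7].CC(=O)OC[CH:3]=[O:1]>>CO[C@H:2]1[CH:8]=[CH:6][CH2:7][C@H:3](COC(C)=O)[O:1]1`, and the difluoromethyl member as `CO/[CH:2]=[CH:8]/[CH:6]=[CH2:7].FC(F)[CH:3]=[O:1]>>CO[C@@H:2]1[CH:8]=[CH:6][CH2:7][C@@H:3](C(F)F)[O:1]1`.

What must happen in both can be read from these drawings. Two bonds form, C7-C3 and C2-O1, and a ring of six atoms closes with O1 in it. C3-O1 drops to a single bond, C7-C6 and C8-C2 drop to single bonds, and C6-C8 rises to a double bond.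

What, then, differs? The group on C3: acetoxymethyl in one member, difluoromethyl in the other. C3 gains a bond in this step, and the change sits directly on that reacting atom. Two questions are open. How high is the barrier in each member? And what do the new bonds look like at each transition state?

Take the barrier. For the energies in this comparison, here the level is ωB97M-V/def2-TZVP//B3LYP-D3(BJ)/def2-SVP in the gas phase, energies are told in electronic energy and a barrier is measured from the separated molecules, save where something else is named. Going from the difluoromethyl member to the acetoxymethyl member raises the barrier in electronic energy above the separated molecules at ωB97M-V/def2-TZVP//B3LYP-D3(BJ)/def2-SVP in the gas phase by 4.3 kcal/mol, from 13.0 kcal/mol to 17.3 kcal/mol.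

Now the two transition states. For the bonds, bond orders are Wiberg bond orders in the IAO basis, at B3LYP-D3(BJ)/def2-SVP. In each member the reacting atoms form a ring of six atoms at the transition state, and its shape is exo.

The bond on the changed atom is C7-C3. How far has it come in each member? C7-C3 has made 47% of its change in bond order at the transition state of the difluoromethyl member, and C7-C3 has made 52% of its change in bond order at the transition state of the acetoxymethyl member.

Which new bond is further along within each member? At the transition state of the difluoromethyl member, C2-O1 is less advanced than C7-C3, and C7-C3 is further along than C2-O1 at the transition state of the acetoxymethyl member.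

What of C2-O1 by itself, and of how evenly the two new bonds change? Set side by side, the two members are about the same in the mean share of their change in bond order that the two forming bonds have made, the share of its change in bond order that C2-O1 has made and the synchronicity, all at the transition state.

Where on the path does the saddle point stand? The transition state is early in both members.

Where does the step end? With the ring closed in each member, the reaction energy in electronic energy between the separate, relaxed molecules of the two sides at ωB97M-V/def2-TZVP//B3LYP-D3(BJ)/def2-SVP in the gas phase for the acetoxymethyl member, -33.0 kcal/mol, is higher than that for the difluoromethyl member, -38.0 kcal/mol.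

One question remains: what do the two barriers look like at the level of the geometries? The barrier in electronic energy above the separated molecules at B3LYP-D3(BJ)/def2-SVP in the gas phase for the acetoxymethyl member, 10.8 kcal/mol, is higher than that for the difluoromethyl member, 7.1 kcal/mol.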